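`Br/[CH:5]=[CH:2]/[CH:4]=[CH2:9].FC[CH:6]=[O:1]`

Six atoms make up the ring in which the bonds change, C5, C2, C4, C9, O1 and C6, and the fluoro member draws them out: `Br/[CH:5]=[CH:2]/[CH:4]=[CH2:9].FC[CH:6]=[O:1]>>FC[C@H:6]1[C@H:5](Br)[CH:2]=[CH:4][CH2:9][O:1]1`. Two bonds form, C5-C6 and C9-O1, and these close the ring. Inside it, C5-C2 drops to a single bond, C4-C9 drops to a single bond, C6-O1 drops to a single bond, and C2-C4 rises to a double bond. The bromine stays on C5, next to C6 in the new ring.

All eight members take the diene `C=C/C=C/Br`. What varies is the aldehyde, where C6 is the carbonyl carbon and O1 its oxygen. The group that changes hangs on the methylene carbon joined to C6, outside the ring, one carbon away from the reacting atoms. The fluoro member has a lone fluorine there, as in `O=CCF`. Four members carry a six-membered ring on that methylene: 3-pyridyl, as in `O=CCc1cccnc1`, then 4-fluorophenyl, 3,5-difluorophenyl and 4-bromophenyl. Two carry a five-membered ring: 3-furyl and 2-furyl, as in `O=CCc1ccco1`. In 2-furyl the carbon holding the methylene touches the oxygen of the furyl ring, and in 3-furyl it sits one carbon further round. The dimethylcarbamoyl member, `CN(C)C(=O)CC=O`, has a carbonyl carbon on the methylene.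

Can a group this far from C6 change what the ring closure costs, and what else changes from member to member?

The setting, unless another is named: electronic energy, ωB97M-V/def2-TZVP//B3LYP-D3(BJ)/def2-SVP, the gas phase, with a barrier measured from the separated molecules. Each member's transition state is the exo one; the endo paths are not compared here.

Side by side, the barrier in electronic energy above the separated molecules at ωB97M-V/def2-TZVP//B3LYP-D3(BJ)/def2-SVP in the gas phase for the fluoro member, 24.2 kcal/mol, and that for the 3-pyridyl member, 23.7 kcal/mol, are about the same.

The next pair sets a phenyl beside a furyl: the barrier in electronic energy above the separated molecules at ωB97M-V/def2-TZVP//B3LYP-D3(BJ)/def2-SVP in the gas phase for the 4-fluorophenyl member, 23.7 kcal/mol, and that for the 3-furyl member, 23.3 kcal/mol, are about the same.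

Bringing in the carbonyl group on the methylene, the barrier in electronic energy above the separated molecules at ωB97M-V/def2-TZVP//B3LYP-D3(BJ)/def2-SVP in the gas phase for the 3,5-difluorophenyl member, 23.2 kcal/mol, and that for the dimethylcarbamoyl member, 22.2 kcal/mol, are about the same.

The bromophenyl and the remaining furyl complete the eight: the barrier in electronic energy above the separated molecules at ωB97M-V/def2-TZVP//B3LYP-D3(BJ)/def2-SVP in the gas phase for the 4-bromophenyl member, 23.2 kcal/mol, and that for the 2-furyl member, 24.0 kcal/mol, are about the same.

The calculation leaves a range of 2.0 kcal/mol between the lowest and the highest value of the barrier in electronic energy above the separated molecules at ωB97M-V/def2-TZVP//B3LYP-D3(BJ)/def2-SVP in the gas phase in the series.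

How far have the new bonds come at the transition state? The bond orders are of Wiberg's kind, in the IAO basis and the charges are IAO charges, at B3LYP-D3(BJ)/def2-SVP.

With the lone fluorine, the two forming bonds have made 40% of their change in bond order on average at the transition state of the fluoro member, and the transition state of the fluoro member is early.

Turning to the carbonyl group, the two forming bonds have made 43% of their change in bond order on average at the transition state of the dimethylcarbamoyl member, and the transition state of the dimethylcarbamoyl member is central.

With the furyl ring joined next to its oxygen, the two forming bonds have made 42% of their change in bond order on average at the transition state of the 2-furyl member, and the transition state of the 2-furyl member is central.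

What do the two forming bonds measure in those three? The optimised structures have C5-C6 at 2.12 Å and C9-O1 at 2.00 Å at the transition state of the fluoro member, C5-C6 at 2.08 Å and C9-O1 at 2.00 Å at the transition state of the dimethylcarbamoyl member and C5-C6 at 2.11 Å and C9-O1 at 1.98 Å at the transition state of the 2-furyl member.

How evenly do the two bonds change? The calculation has a synchronicity of 0.95 at the transition state of the fluoro member, a synchronicity of 0.92 at the transition state of the dimethylcarbamoyl member and a synchronicity of 0.95 at the transition state of the 2-furyl member.

And the oxygen that takes up a new bond? The three saddle points have O1 with a charge of -0.41 e at the transition state of the fluoro member, O1 with a charge of -0.45 e at the transition state of the dimethylcarbamoyl member and O1 with a charge of -0.42 e at the transition state of the 2-furyl member.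

What about the energy of the whole ring closure? Next comes a reaction energy for the dimethylcarbamoyl member of -28.9 kcal/mol in electronic energy between the separate, relaxed molecules of the two sides at ωB97M-V/def2-TZVP//B3LYP-D3(BJ)/def2-SVP in the gas phase.

Beside it stands a reaction energy for the 3,5-difluorophenyl member of -31.8 kcal/mol in electronic energy between the separate, relaxed molecules of the two sides at ωB97M-V/def2-TZVP//B3LYP-D3(BJ)/def2-SVP in the gas phase.

For the lone fluorine, the computed figure is a reaction energy for the fluoro member of -30.7 kcal/mol in electronic energy between the separate, relaxed molecules of the two sides at ωB97M-V/def2-TZVP//B3LYP-D3(BJ)/def2-SVP in the gas phase.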